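`C[Si](C)(C)O[C:7]1=[CH:2][C@@H:9](C)[S:6](=O)(=O)[CH2:8]1`

What does the group on C7 do to the barrier of the step `C[Si](C)(C)O[C:7]1=[CH:2][C@@H:9](C)[S:6](=O)(=O)[CH2:8]1>>C[Si](C)(C)O[C:7](/[CH:2]=[CH:9]/C)=[CH2:8].O=[S:6]=O`? Read the drawing before asking for any energy. The reactant `C[C@@H:9]1[CH:2]=[C:7](O[Si](C)(C)C)[CH2:8][S:6]1(=O)=O` is a five-membered ring, and S6 leaves it with both oxygens as `O=[S:6]=O`, while the diene `[CH2:8]=[C:7](/[CH:2]=[CH:9]/C)O[Si](C)(C)C` stays behind. Two bonds break, C9-S6 and C8-S6. C9-C2 rises to a double bond, C7-C8 rises to a double bond, and C2-C7 drops to a single bond.

The second member, `C[C@H:9]1[CH:2]=[C:7](OC(F)(F)F)[CH2:8][S:6]1(=O)=O`, carries a trifluoromethoxy group on C7 where the other member carries a trimethylsiloxy group. Where does that change sit? C7 keeps all its neighbours, and it is bonded directly to C8, which loses S6; C9 lies two bonds from C7, through C2. Three questions are open. Does the barrier move? Does the bond at C8 answer to the change? Does the bond at C9 answer to it?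

Any energy needs its terms: unless the sentence names something else, read every energy as electronic energy at ωB97M-V/def2-TZVP on geometries from B3LYP-D3(BJ)/def2-SVP in the gas phase and every barrier as measured from the reactant at its lowest located minimum. Does the barrier move, then? In the calculation, from the trimethylsiloxy member to the trifluoromethoxy member the barrier in electronic energy above the reactant at its lowest located minimum at ωB97M-V/def2-TZVP//B3LYP-D3(BJ)/def2-SVP in the gas phase goes up by 2.9 kcal/mol, from 29.4 kcal/mol to 32.3 kcal/mol.

A barrier alone leaves the structure at its top unseen. Talk of how far a bond has come needs its terms as well: charges are IAO charges and bond orders are Wiberg bond orders in the IAO basis, at B3LYP-D3(BJ)/def2-SVP. C8 is the neighbour of the changed carbon, and C8-S6 is the bond to open with. How long is it in each member? C8-S6 at the transition state of the trifluoromethoxy member, 2.19 Å, is longer than that bond at the transition state of the trimethylsiloxy member, 2.05 Å. What of the other breaking bond, C9-S6, and of the atoms around both? The two members are about the same in the C9-S6 distance, the charge on C9, the charge on C8 and the charge on S6, all at the transition state.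

How do the two bonds stand inside each member? C8-S6 at the transition state of the trimethylsiloxy member, 2.05 Å, is shorter than C9-S6, 2.43 Å, and at the transition state of the trimethylsiloxy member, C8-S6 is less advanced than C9-S6. C9-S6 at the transition state of the trifluoromethoxy member, 2.42 Å, is longer than C8-S6, 2.19 Å. Where on the path do the saddle points stand? The transition state is central in both members.

Where does the step end? The calculation finds that the reaction energy in electronic energy between the separate, relaxed molecules of the two sides at ωB97M-V/def2-TZVP//B3LYP-D3(BJ)/def2-SVP in the gas phase for the trifluoromethoxy member, 14.2 kcal/mol, is lower than that for the trimethylsiloxy member, 16.6 kcal/mol. What do the energies from the geometry optimisation say of the barrier? The calculation has it that the barrier in electronic energy above the reactant at its lowest located minimum at B3LYP-D3(BJ)/def2-SVP in the gas phase for the trimethylsiloxy member, 15.1 kcal/mol, is lower than that for the trifluoromethoxy member, 18.8 kcal/mol.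

And the C8-S6 distance at the transition state, beside the barrier?

In this pair the lower barrier in electronic energy above the reactant at its lowest located minimum at ωB97M-V/def2-TZVP//B3LYP-D3(BJ)/def2-SVP in the gas phase goes with the shorter C8-S6 distance at the transition state.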